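`C=CC[N+:4](=[CH2:8])[O-:3].C[C:6]#[CH:1]`

The ring in which the bonds change has five atoms: O3, N4 and C8 from one molecule, C1 and C6 from the other. The reaction as drawn is `C=CC[N+:4](=[CH2:8])[O-:3].C[C:6]#[CH:1]>>C=CC[N:4]1[CH2:8][C:6](C)=[CH:1][O:3]1`.

As drawn, from left to right, this step is a 1,3-dipolar cycloaddition of a nitrone to an alkyne.

What are the two molecules on the left? The nitrone `C=CC[N+:4](=[CH2:8])[O-:3]` has a positive formal charge on N4, a negative formal charge on O3, and a double bond from N4 to the methylene carbon C8. An allyl group sits on N4. The alkyne `[CH:1]#[C:6]C` has a triple bond between C6 and C1, with a methyl group on C6 and a hydrogen on C1.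

What stands on the right? One molecule, `C=CCN1CC(C)=CO1`, which carries no formal charges.

Which bonds are new, and which are gone? Two bonds form: C8-C6 and O3-C1. C8-N4 drops to a single bond, and C6-C1 drops to a double bond. No bond breaks outright.

Both reaction energies are differences between the separate, relaxed molecules of the two sides, product side less reactant side; in this class two molecules become one; energies, geometries and harmonic frequencies alike come from B3LYP-D3(BJ)/def2-SVP, gas phase; 298.15 K, every species an ideal gas at 1 atm.

This step's reaction energy is -49.0 kcal/mol in electronic energy and -32.7 kcal/mol in free energy: a correction of +16.3 kcal/mol.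

Two molecules end as one, so free motion has turned into vibration: the entropy term alone comes to +13.2 kcal/mol; the rest of the correction, +3.1 kcal/mol, is zero-point energy and thermal enthalpy.

Across all classes, over 22,021 computed steps in which two molecules become one (none larger than 28 non-hydrogen atoms), +18.1 kcal/mol is the median correction, and from +16.1 kcal/mol to +19.7 kcal/mol lie four in five; a step of an unknown class can go by this: add 18.1 kcal/mol to its electronic reaction energy, give or take 2.0 kcal/mol. The margin is too narrow for some kinds of joining, though, whose correction is only about 15 kcal/mol.

Within the class, over 422 counted steps, the correction has its median at +16.9 kcal/mol; +15.4 kcal/mol to +18.3 kcal/mol holds four of five; this step's own correction lies inside that range.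

On a further step of the class the estimate of the reaction energy in free energy is its electronic reaction energy plus 16.9 kcal/mol, give or take 1.5 kcal/mol (how far that range reaches from its median); the two margins come from how far the corrections scatter; the error of the level itself is in neither.

On this step, by the count of molecules alone, -49.0 kcal/mol plus 18.1 kcal/mol gives -30.9 kcal/mol, 1.8 kcal/mol from the computed -32.7 kcal/mol: inside the count's margin of 2.0 kcal/mol.

By the class's median, -49.0 kcal/mol plus 16.9 kcal/mol, the estimate for this step is -32.1 kcal/mol: a gap of 0.6 kcal/mol to the computed -32.7 kcal/mol, inside the class's margin of 1.5 kcal/mol; of the two the class's rule lands nearer.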